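The question: what barrier does the step below have in two kinds of calculation, how does it stand among the steps of its class, and what allowance does that give for a next step of the class?

In the drawn reaction, `O=[S:3]1(=O)[CH2:5][CH:6]=[CH:7][CH:8]=[C:1](c2ccccc2Cl)[CH2:4]1>>O=[S:3]=O.Clc1ccccc1[C:1](/[CH:8]=[CH:7]\[CH:6]=[CH2:5])=[CH2:4]`, sulfur S3 bears two doubly bonded oxygens and stands between two methylene carbons, C4 and C5. The reactant is a seven-membered ring. C4 is bonded on its other side to C1, which carries an ortho-chlorophenyl group and is doubly bonded to C8. C5 is bonded on its other side to C6, which carries one hydrogen and is doubly bonded to C7. C7 and C8 are joined by a single bond. The aryl group makes the two sides of the ring different: the neighbour of C4 is substituted, and the neighbour of C5 is a plain ring methine.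

As drawn, from left to right, this step is a cheletropic loss of sulfur dioxide from a 2,7-dihydrothiepine 1,1-dioxide to a hexa-1,3,5-triene whose middle double bond is cis along the chain.

Two bonds break, C5-S3 and C4-S3, and S3 departs with both its oxygens as sulfur dioxide. C5-C6 rises to a double bond, as do C7-C8 and C1-C4. C6-C7 drops to a single bond, as does C8-C1. The product is an open chain of six carbons, with C4 and C5 as its two methylene ends, each now bonded to one carbon and to no sulfur.

Counted from the reactant at its lowest located minimum: electronic energies, gas phase, geometries from B3LYP-D3(BJ)/def2-SVP throughout.

+17.5 kcal/mol: by so much this step's barrier moves from B3LYP-D3(BJ)/def2-SVP, 19.3 kcal/mol, to ωB97M-V/def2-TZVP, 36.8 kcal/mol.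

In its class, 109 steps computed alike, the same change comes to +16.9 kcal/mol in the median and to between +16.1 kcal/mol and +17.3 kcal/mol in eight of ten: this step lies over the upper end of that span.

For a next step computed alike expect the barrier at ωB97M-V/def2-TZVP within 0.8 kcal/mol of its barrier at B3LYP-D3(BJ)/def2-SVP plus the class's median: it held in eight of ten or more of these steps.

17.5 kcal/mol is this step's miss with nothing added, 0.6 kcal/mol its miss with the median added (19.3 kcal/mol gives 36.2 kcal/mol, against 36.8 kcal/mol at ωB97M-V/def2-TZVP); the second is within the allowance; the allowance is the greater distance from the median to an end of the span, so a step past the end nearer the median may still lie within it.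

This step is itself among the 109 steps counted.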